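`C[C:3]1=[CH:1]CC[CH:9]=[CH:8]1.N#C[C:4]#[C:2]C#N`

Which bonds have to be made and broken between C1, C9, C4 and C2 in `C[C:3]1=[CH:1]CC[CH:9]=[CH:8]1.N#C[C:4]#[C:2]C#N>>C[C:3]1=[CH:8][C@@H:9]2CC[C@H:1]1[C:4](C#N)=[C:2]2C#N`, and what stands on each side of the arrow?

The step drawn here, read from left to right, is a Diels-Alder reaction with an alkyne as the dienophile.

Start with the new bonds: C1-C4 forms and C9-C2 forms, each joining a ring carbon to a carbon of the alkyne. On the left stand two molecules. One of them, `C[C:3]1=[CH:1]CC[CH:9]=[CH:8]1`, is a six-membered carbon ring holding the double bonds C1-C3 and C8-C9, linked by the single bond C3-C8, and two methylene groups complete the ring between C1 and C9. The other, `N#C[C:4]#[C:2]C#N`, is dicyanoacetylene, with C4 and C2 joined by a triple bond. On the right stands a single bicyclic molecule, `C[C:3]1=[CH:8][C@@H:9]2CC[C@H:1]1[C:4](C#N)=[C:2]2C#N`. Its bridgeheads are C1 and C9, and three bridges of two carbons each connect them: the two methylene carbons, C3 and C8, and C4 and C2. No pair of bonded atoms comes apart. C1-C3 drops to a single bond, C8-C9 drops to a single bond, and C3-C8 rises to a double bond. C4-C2 is a double bond on the right. At the reacting atoms, C1 and C9 each bear one hydrogen and a methylene neighbour, and C4 and C2 each bear a cyano group. C3, the neighbour of C1, carries a methyl group. C1 and C9 are drawn as stereocentres in the product.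

One set of geometries, optimised at B3LYP-D3(BJ)/def2-SVP, serves both levels; the comparison is of electronic energies in the gas phase; a reaction energy is the difference between the separate, relaxed molecules of the two sides.

The reaction energy of this step is -48.0 kcal/mol at B3LYP/def2-SVP, -57.7 kcal/mol at B3LYP-D3(BJ)/def2-SVP; the shift is -9.7 kcal/mol.

For this class (121 counted steps), the shift has a median of -8.6 kcal/mol, eight of ten from -10.8 kcal/mol to -6.9 kcal/mol; this step is among those counted and lies inside that span.

As to a further step of the class, the class's rule gives its reaction energy at B3LYP-D3(BJ)/def2-SVP as the one at B3LYP/def2-SVP less 8.6 kcal/mol, give or take 2.2 kcal/mol, that span's farthest reach from its median; it is the shift's spread that the margin measures: how near either level comes to the true value is another matter.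

Worked on this step, -48.0 kcal/mol less 8.6 kcal/mol makes -56.6 kcal/mol; the value computed at B3LYP-D3(BJ)/def2-SVP is -57.7 kcal/mol; the difference, 1.1 kcal/mol, is inside the margin.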